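`COC(=O)C[N-:4]/[N+:5](C)=[N:1]/C.Cl[C:6]#[CH:2]`

Student: Can you take me through this step, from the two reactants to the ring they give?

Tutor: Start with the ring of five atoms in which the bonds change: N4, N5 and N1 from one reactant, C2 and C6 from the other. Here is the reaction as drawn: `COC(=O)C[N-:4]/[N+:5](C)=[N:1]/C.Cl[C:6]#[CH:2]>>COC(=O)C[N:4]1[N:5](C)[N:1](C)[CH:2]=[C:6]1Cl`. As drawn, from left to right, this step is a 1,3-dipolar cycloaddition of an azimine to an alkyne.

Read the left side atom by atom. In `C/[N:1]=[N+:5](\C)[N-:4]CC(=O)OC` the three nitrogens stand in a chain. N4 carries the formal negative charge and a methylene group that leads on to the methyl ester. N5, in the middle, carries the formal positive charge and a methyl group. N1 carries its own methyl group and is drawn with a double bond to N5. In `[CH:2]#[C:6]Cl` the triple bond joins C2, which carries the hydrogen, to C6, which carries the chlorine.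

Now read the right side, `COC(=O)C[N:4]1[C:6](Cl)=[CH:2][N:1](C)[N:5]1C`. Two bonds form: N1-C2 and N4-C6. They close a ring of five atoms, with C2 and C6 joined by a double bond and the chlorine on C6, next to N4. N1-N5 drops to a single bond. In the ring, N1 is bonded to the hydrogen-bearing carbon and N4 to the chlorine-bearing one. The formal charges are gone from this side of the arrow.

What the structures leave open is where on the path the transition state lies and how high it stands. Energies are given in electronic energy at B3LYP-D3(BJ)/def2-SVP in the gas phase, unless something else is named, and a barrier is counted from the complex of the two partners. Bond orders are Wiberg bond orders in the IAO basis.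

The atoms to look at are N1 and C2, and N4 and C6: 24% into the stretch of the path in which the bonds change, the electronic energy at B3LYP-D3(BJ)/def2-SVP in the gas phase stands at 13.8 kcal/mol above the complex of the two partners; N1-C2 is 2.31 Å long (bond order 0.18), N4-C6 is 2.35 Å long (0.17).

Where does the transition state lie? The transition state lies at 40% of the stretch of the path in which the bonds change.

How high does it stand? The calculation gives a 15.5 kcal/mol barrier in electronic energy above the complex of the two partners at B3LYP-D3(BJ)/def2-SVP in the gas phase. Beside it stands a 17.9 kcal/mol barrier in electronic energy above the complex of the two partners at ωB97M-V/def2-TZVP//B3LYP-D3(BJ)/def2-SVP in the gas phase.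

How far have the two forming bonds come at that saddle point? The two forming bonds have made 29% of their change in bond order at the transition state, on average: by that measure (under 40% early, over 60% late) it is early; where it lies on the way, in per cent of the stretch, is another measure. Along the path the bonds change in one stage.

On the other side of the saddle point, N1 and C2, N4 and C6 are again the atoms to watch: 49% into the stretch of the path in which the bonds change, the electronic energy at B3LYP-D3(BJ)/def2-SVP in the gas phase stands at 14.6 kcal/mol above the complex of the two partners; N1-C2 is 2.06 Å long (bond order 0.44), N4-C6 is 2.07 Å long (0.42).

At 49% of that stretch the path is not yet at its end: the energy there lies 71.8 kcal/mol above the minimum at the product end of the path. The step as a whole carries a -57.2 kcal/mol reaction energy in electronic energy between the minima at the two ends of the path at B3LYP-D3(BJ)/def2-SVP in the gas phase.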